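`CC[C@@H:4]1[CH:6]=[CH:2][S:7]1`

On C4 of the ring sit an ethyl group and one hydrogen, and C4 is the stereocentre of the reactant. Its neighbours in the ring are S7 and C6. C6 and C2 each bear one hydrogen and are joined by the ring's double bond, and C2 is bonded to S7. The ring has four members: three carbon atoms and one sulfur atom. S7 carries no substituent and has two neighbours in the reactant. The reaction as drawn is `CC[C@@H:4]1[CH:6]=[CH:2][S:7]1>>CC/[CH:4]=[CH:6]/[CH:2]=[S:7]`. As drawn, from left to right, this step is a four-electron ring opening of a 2H-thiete. Reading the two sides against each other, S7-C4 breaks. S7-C2 rises to a double bond, C6-C4 rises to a double bond, and C2-C6 drops to a single bond. The atom sequence S7, C2, C6, C4 stands on both sides, and the link between its two ends is lost. The ethyl group stays on C4, C2 ends as the carbon of a terminal thiocarbonyl group with S7, and the product is an open chain with no ring and no stereocentre.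

Here the level is B3LYP-D3(BJ)/def2-SVP in the gas phase, energies are told in electronic energy and a barrier is measured from the minimum at the reactant end of the path, save where something else is named. Bond orders are Wiberg bond orders in the IAO basis. The path has a single stage. Attention goes to S7 and C4, the two atoms of the breaking bond: once 6% of the stretch of the path in which the bonds change lies behind, the electronic energy at B3LYP-D3(BJ)/def2-SVP in the gas phase has come to 9.8 kcal/mol above the minimum at the reactant end of the path; S7-C4 measures 2.10 Å (bond order 0.90). Where does the transition state lie? 58% of the stretch of the path in which the bonds change lies before the transition state. How high is the transition state? In the calculation, the climb comes out as a 21.3 kcal/mol barrier at B3LYP-D3(BJ)/def2-SVP in the gas phase, in electronic energy, above the minimum at the reactant end of the path, beside a 27.0 kcal/mol barrier at ωB97M-V/def2-TZVP//B3LYP-D3(BJ)/def2-SVP in the gas phase, in electronic energy, above the minimum at the reactant end of the path. What length and bond order does S7-C4 have at that saddle point? Once 58% of the stretch of the path in which the bonds change lies behind, the electronic energy at B3LYP-D3(BJ)/def2-SVP in the gas phase has come to 21.3 kcal/mol above the minimum at the reactant end of the path; S7-C4 measures 2.49 Å (bond order 0.56). How far has the breaking bond S7-C4 come at the transition state? Early or late is judged here by the bond order: the breaking bond has come 49% of its way at the transition state (early under 40%, late over 60%), which makes it central; the place on the way, in per cent of the stretch, is a second measure. Where on the stretch does S7-C4 reach the middle of its change? S7-C4 reaches half of its change at 59% of the stretch of the path in which the bonds change. Beyond the saddle point, the atoms to look at are again S7 and C4: once 97% of the stretch of the path in which the bonds change lies behind, the electronic energy at B3LYP-D3(BJ)/def2-SVP in the gas phase has come to 13.3 kcal/mol above the minimum at the reactant end of the path; S7-C4 measures 2.76 Å (bond order 0.19). The point at 97% of that stretch is not the path's end: its energy stands 21.3 kcal/mol above the minimum at the product end of the path. The step as drawn comes to a reaction energy of -8.0 kcal/mol at B3LYP-D3(BJ)/def2-SVP in the gas phase, in electronic energy, between the minima at the two ends of the path.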